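At the reactant end of the path, before any bond has started to change, two molecules are present, `COC(=O)[c:7]1c(=O)o[cH:9][cH:3][cH:8]1` and `C[C:6]([N+](=O)[O-])=[CH2:1]`, and the whole step is drawn as `COC(=O)[c:7]1c(=O)o[cH:9][cH:3][cH:8]1.C[C:6]([N+](=O)[O-])=[CH2:1]>>COC(=O)[C@@:7]12C(=O)O[C@@H:9]([CH:3]=[CH:8]1)[CH2:1][C@@:6]2(C)[N+](=O)[O-]`.

The step drawn here, read from left to right, is a Diels-Alder reaction of a 2-pyrone with an alkene.

The pyrone is a six-membered ring of five carbons and one oxygen. Going round it from C7, the atoms are the unlabelled ring carbonyl carbon, the ring oxygen, C9, C3 and C8, and then C7 again. The four labelled carbons make up the diene of this step: C7-C8 and C3-C9 are drawn as double bonds, with C8-C3 as the single bond between them.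

The two ends of that diene carry different things. C7 has no hydrogen; it holds the methyl ester group and is also bonded to the ring carbonyl carbon, so two carbonyl carbons stand on it. C9 has one hydrogen and is bonded to the ring oxygen. C8 and C3, the inner atoms of the diene, have one hydrogen each.

The alkene also has two distinct ends. C1 is a methylene end with two hydrogens. C6 has no hydrogen and carries a methyl group and the nitro group, whose nitrogen is bonded directly to C6 and has a formal plus charge, with a formal minus charge on one of its oxygens.

Two bonds form in the step, C7-C6 and C9-C1, and as drawn none breaks. C7-C6 joins two carbons that have no hydrogen, while C9-C1 joins two carbons that do. In the same step, C7-C8 drops to a single bond, C3-C9 drops to a single bond, and C6-C1 drops to a single bond, while C8-C3 rises to a double bond.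

The product is `COC(=O)[C@@:7]12[CH:8]=[CH:3][C@@H:9]([CH2:1][C@@:6]1(C)[N+](=O)[O-])OC2=O`. In it, C7 and C9 are bridgeheads linked by three bridges of two atoms each: the lactone carbonyl carbon with the ring oxygen, the pair C8 and C3, and the pair C6 and C1. The ester group stays on C7, and the methyl and nitro groups stay on its new neighbour C6.

Counted from the complex of the two partners, the energies are electronic, at B3LYP-D3(BJ)/def2-SVP in the gas phase; how far a bond has come is measured by the share made of its change in Wiberg bond order from end to end of the path. 20.8 kcal/mol is the barrier, -12.8 kcal/mol the reaction energy. The saddle point in numbers: C7-C6 2.59 Å (bond order 0.21) and C9-C1 1.94 Å (bond order 0.52). On the mean the two forming bonds have come 37% of their way at the saddle point; the 181 steps of its class computed alike show a median of 40%, eight of ten between 37% and 43%: this step lies at the lower edge of that span, within a point of its end. These steps split at their median reaction energy, -14.4 kcal/mol: the more downhill half has its saddle points at a median of 40%, the other half at 41%: within a point of each other: in this class the two halves do not part; this step is of the less downhill half. From class to class: of the 167 classes computed alike, the third whose median reaction energies are the most downhill (-107.9 kcal/mol to -35.0 kcal/mol) has its classes' saddle points at a median of 26%, the middle third 39%, the third at the uphill end (-7.8 kcal/mol to +38.4 kcal/mol) 51%; this step's class, at -14.4 kcal/mol, is of the middle third; for related steps textbooks know this direction, the more downhill the earlier the saddle point, as the Hammond postulate. Within 3 points of the median of this step's class: there lie eight of ten or more of its steps, and so much a next step of the class has to allow for. This step's reaction energy is better taken from ωB97M-V/def2-TZVP, which on the same geometries gives -21.3 kcal/mol. At ωB97M-V/def2-TZVP the median reaction energy for this step's class would be about -21 kcal/mol in place of -14.4 kcal/mol.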